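`COC(=O)[C:7]#[N+:8][S-:3].CC[C:6]#[C:9]C(=O)OC`

A methyl ester group sits on C7 of `COC(=O)[C:7]#[N+:8][S-:3]`, and a second methyl ester group sits on C9 of `CC[C:6]#[C:9]C(=O)OC`, while C6, at the other end of that molecule's carbon-carbon triple bond, carries an ethyl group. Each ester group is attached through its carbonyl carbon. In the sulfur-bearing molecule, C7 is joined to N8 by a triple bond. N8 bears a formal positive charge and is bonded to S3, which bears a formal negative charge and has no other substituent. The reacting chain is therefore C7, N8 and S3, three atoms in a row, with the ester group at its carbon end and a bare sulfur at its other end. In the second molecule, the reacting unit is the pair C6 and C9; each of these carbons carries one substituent and no hydrogen. The two molecules join end to end in one reaction step. C7-C6 forms between the ester-bearing carbon of the chain and the ethyl-bearing carbon, and S3-C9 forms between the sulfur and the ester-bearing carbon of the triple bond. C7-N8 and C6-C9, both drawn as triple bonds in the reactants, become bonds of the ring in `CC[c:6]1[c:7](C(=O)OC)[n:8][s:3][c:9]1C(=O)OC`. The product is an isothiazole, a five-membered ring of three carbons, one nitrogen and one sulfur, and it carries no formal charge. Around the ring, the atoms run C6, C7, N8, S3, C9 and back to C6. The ester group on C7 stands next to N8, the ester group on C9 stands next to S3, and the ethyl group on C6 lies between the two ester-bearing carbons.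

A card of this reaction's class is counted over 39 reactions that we have computed ourselves, each with a path that joins its two ends; each is, as drawn, a 1,3-dipolar cycloaddition of a nitrile sulfide to an alkyne; all of them pair a nitrile sulfide with an internal alkyne, and vary in the group on the nitrile sulfide's carbon and in the group on the beta carbon of the alkynoate. A barrier counts from the separated molecules; all energies are electronic, at ωB97M-V/def2-TZVP//B3LYP-D3(BJ)/def2-SVP in the gas phase. The card's median barrier is 5.6 kcal/mol, and eight of ten of its barriers lie between 2.6 kcal/mol and 9.3 kcal/mol. Tried on its own members, each left out in turn, the median of the others misses the calculated barrier by 2.5 kcal/mol on the mean; 44% of these estimates lie within two kcal/mol. Made without this reaction, the estimate is 5.5 kcal/mol. The calculation gives a barrier of 9.3 kcal/mol. That lies at the upper edge of the span of the card's middle eight tenths. At 3.8 kcal/mol too low, the estimate's miss is larger than the card's mean error of 2.5 kcal/mol. At the saddle point, C7-C6: between 2.30 Å and 2.51 Å in eight of ten of the card's reactions, 2.41 Å by the card's estimate, 2.51 Å in the calculation; S3-C9: between 2.61 Å and 2.88 Å in eight of ten of the card's reactions, 2.71 Å by the card's estimate, 2.65 Å in the calculation. As judged by how far its bonds have changed, the saddle point is early.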